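`C[C@H:1]1[CH:8]=[C:3](c2ccccc2F)[CH2:7][C:2](=O)[O:4]1`

C7-C2 breaks and C1-O4 breaks: those are the two bonds that have to go, and no new bond joins atoms that start out apart. The remaining changes are changes of order in the same step. C7-C3 rises to a double bond, C8-C1 rises to a double bond, C3-C8 drops to a single bond, and O4-C2 rises to a double bond.

The reactant, with labels: `C[C@H:1]1[CH:8]=[C:3](c2ccccc2F)[CH2:7][C:2](=O)[O:4]1`. It is a six-membered ring with an ester built into it. Going round the ring: C1, C8, C3, C7, C2, O4, then back to C1. C1 is the stereocentre as drawn, carrying a methyl group and a hydrogen, and it is bonded to the ring oxygen O4. C8 is a ring carbon with one hydrogen, double-bonded to C3. C3 carries the aryl group, a phenyl ring with fluorine on the carbon next to the point of attachment. C7 is the ring methylene between C3 and C2. C2 is the carbonyl carbon, with its own exocyclic oxygen.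

The products are the diene `[CH2:7]=[C:3](/[CH:8]=[CH:1]\C)c1ccccc1F` and carbon dioxide, `O=[C:2]=[O:4]`. C2 leaves with O4 and the carbonyl oxygen, and those three atoms make up the carbon dioxide. The other ring atoms stay in one chain, C7, C3, C8, C1. C7 is now the methylene end of the diene. C3 still carries the fluorophenyl group, whose ring is untouched. C8 still has its hydrogen. C1 sits at the far end with its methyl group and hydrogen, and it is a stereocentre no longer. As drawn, the C8-C1 double bond is Z, with the methyl group and C3 on the same side.

This reaction's class has a card, which rests on 55 reactions of our own computing; each is, as drawn, a retro-hetero-Diels-Alder loss of carbon dioxide from a 3,6-dihydro-2-pyranone to a diene, and has a path that joins its two ends; all of them are computed here along the path that forms the new stereogenic double bond in the (Z) form, and start from a 3,6-dihydro-2-pyranone with groups at position 6 and on the double bond; the card was counted without this reaction, of which the same holds. At ωB97M-V/def2-TZVP//B3LYP-D3(BJ)/def2-SVP in the gas phase, all energies are electronic; a barrier counts from the minimum at the reactant end of the path. The card's median barrier, 46.4 kcal/mol, serves as the estimate for this reaction; eight of ten of the card's barriers lie between 42.1 kcal/mol and 50.2 kcal/mol. With each member left out in turn, the median of the others misses its barrier by 2.9 kcal/mol on the mean and comes within two kcal/mol for 31% of them. Calculated, this reaction's barrier is 46.0 kcal/mol. That lies inside the span of the card's middle eight tenths. The estimate missed by 0.4 kcal/mol, too high; that is smaller than the card's mean error of 2.9 kcal/mol. At the saddle point, C7-C2 measures 1.72 Å to 1.79 Å in eight of ten of the card's reactions; the estimate, their median, is 1.76 Å, the calculated length 1.71 Å, 0.05 Å apart; C1-O4 measures 2.19 Å to 2.29 Å in eight of ten of the card's reactions; the estimate, their median, is 2.25 Å, the calculated length 2.30 Å, 0.05 Å apart. The saddle point is central, judged by how far the bond changes have come.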